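In the reaction as drawn, `N#C[C:3]1=[C:1](C#N)[C@:6]2(c3cc(F)cc(F)c3)[CH:8]=[CH:9][C@H:4]1[CH2:11][CH2:10]2>>N#C[c:3]1[c:1](C#N)[c:6](-c2cc(F)cc(F)c2)[cH:8][cH:9][cH:4]1.[CH2:11]=[CH2:10]`, one cyano group sits on C1 and one on C3, and each of these carbons stands next to a bridgehead. A difluorophenyl group sits on the bridgehead C6, with its two fluorine atoms on the meta positions. The other bridgehead, C4, carries one hydrogen.

The step drawn here, read from left to right, is a retro-Diels-Alder loss of an alkene from a bicyclooctadiene to an arene.

What is the reactant? It is `N#C[C:3]1=[C:1](C#N)[C@:6]2(c3cc(F)cc(F)c3)[CH:8]=[CH:9][C@H:4]1[CH2:11][CH2:10]2`, a bicycle in which three two-carbon bridges link C6 and C4. One bridge is C1 and C3, joined by a double bond. A second is C8 and C9, also joined by a double bond. The third is C10 and C11, two methylene carbons joined by a single bond.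

Which bonds break? Two do: C6-C10 and C4-C11. Each joins a bridgehead to a methylene carbon of the third bridge, so both ends of that bridge come free in this step.

What becomes of that bridge? C10 and C11 depart as ethylene, `[CH2:11]=[CH2:10]`, and C11-C10 rises to a double bond. Each of the two carbons keeps its two hydrogens.

What becomes of the other six ring carbons? C6-C1, C6-C8, C3-C4 and C4-C9 gain double-bond character, while C1-C3 and C9-C8 give up double-bond character. The product is `N#C[c:3]1[cH:4][cH:9][cH:8][c:6](-c2cc(F)cc(F)c2)[c:1]1C#N`. What is new in it is the benzene ring of C1, C3, C4, C9, C8 and C6, with the two cyano groups on neighbouring ring carbons and the difluorophenyl group on C6, next to C1.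

Geometries from B3LYP-D3(BJ)/def2-SVP; on them electronic energies in the gas phase, barriers from the reactant at its lowest located minimum.

Between B3LYP/def2-SVP and B3LYP-D3(BJ)/def2-SVP this step's barrier moves by -0.9 kcal/mol: from 31.0 kcal/mol to 30.1 kcal/mol.

In its class, 112 steps computed alike, the same change comes to -1.1 kcal/mol in the median and to between -1.5 kcal/mol and -0.8 kcal/mol in eight of ten: this step lies inside that span.

A next step of this class computed alike: its barrier at B3LYP/def2-SVP plus the class's median, give or take 0.4 kcal/mol, is what to expect at B3LYP-D3(BJ)/def2-SVP: it held in eight of ten or more of these steps.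

For this step the sum is 29.9 kcal/mol and the barrier at B3LYP-D3(BJ)/def2-SVP 30.1 kcal/mol: 0.2 kcal/mol apart, within the allowance; taken as it is, the barrier at B3LYP/def2-SVP misses that at B3LYP-D3(BJ)/def2-SVP by 0.9 kcal/mol; this step is one of the 112 steps counted.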